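In `[CH3:8][OH:9].C[C@H](Br)[CH:3]=[O:2]>>[CH2:8]=[O:9].C[C@H](Br)[CH2:3][OH:2]`, the bonds H8-C3 and H9-O2 have to be made and the bonds H8-C8 and O9-H9 have to be broken. As drawn, from left to right, this step is an uncatalysed transfer of two hydrogens from an alcohol to a carbonyl group. The alcohol is methanol, `[CH3:8][OH:9]`. Its carbon, C8, carries three hydrogens, H8 among them, and its oxygen, O9, carries H9. The carbonyl partner is the aldehyde `C[C@H](Br)[CH:3]=[O:2]`. Its carbonyl carbon, C3, is joined by a double bond to O2 and carries one hydrogen and a neighbouring carbon, while O2 has no other partner. That neighbouring carbon is a stereocentre with bromine, a methyl group and a hydrogen on it, and none of its bonds changes in this step. The stereocentre is drawn alike on both sides of the arrow. All four species are drawn neutral, and none of them contains a ring. Two molecules enter the step and two molecules leave it.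

One hydrogen passes between the two carbons: H8-C8 breaks and H8-C3 forms. The other passes between the two oxygens: O9-H9 breaks and H9-O2 forms. C8 and O9 each give up a bond to hydrogen, and C8-O9 rises to a double bond. C3 and O2 each take up a bond to hydrogen, and C3-O2 drops to a single bond. New on the product side are the carbon-oxygen double bond of formaldehyde, `[CH2:8]=[O:9]`, in which C8 now bears two hydrogens, and the hydroxyl group of the alcohol `C[C@H](Br)[CH2:3][OH:2]`, in which C3 now bears two hydrogens and O2 bears the former H9.

In this class two molecules meet at the saddle point; level, geometries and harmonic frequencies: B3LYP-D3(BJ)/def2-SVP; ideal gases, 298.15 K, 1 atm each; barriers count from the separated molecules. The Gibbs free energy of activation is the electronic barrier plus the changes in zero-point energy and thermal enthalpy, plus the entropy term, which is minus the temperature times the change in entropy. In electronic energy 20.9 kcal/mol, in free energy 30.3 kcal/mol: this reaction's correction comes to +9.4 kcal/mol. Two molecules become one unit at the saddle point, so free motion turns into vibration: the entropy term alone comes to +12.8 kcal/mol. In the 91 reactions counted for this class the median correction is +9.7 kcal/mol, four in five from +8.9 kcal/mol to +10.4 kcal/mol; here it lies inside that range. A margin of 0.8 kcal/mol around the electronic barrier plus 9.7 kcal/mol took in at least four in five of these reactions: keep it for a further reaction. 20.9 kcal/mol plus 9.7 kcal/mol makes 30.6 kcal/mol; computed: 30.3 kcal/mol; the gap, 0.3 kcal/mol, lies inside the margin. With the geometries unchanged, a better level, ωB97M-V/def2-TZVP, gives this step an electronic barrier of 29.0 kcal/mol.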